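Which groups sit on and next to the reacting atoms? The step is drawn as `c1ccc(S[C:2]([O:7][CH2:8][CH:1]=[CH2:3])=[S:9])nc1>>c1ccc(S[C:2](=[O:7])[S:9][CH2:3][CH:1]=[CH2:8])nc1`. As drawn, from left to right, this step is a concerted [3,3] rearrangement of an O-allylic thiono compound to the S-allylic thiolo compound.

In the reactant, C2 bears three groups: the thione sulfur S9 by a double bond, the oxygen O7, and a further sulfur that joins C2 to a pyridine ring at the carbon next to the ring nitrogen. O7 carries the allyl chain: the methylene C8, then the methine C1, then the terminal methylene C3, which is double-bonded to C1.

Which atoms meet in the step? At the saddle point the reacting atoms form a ring of six atoms, a chair.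

What is new in the product, `[CH2:8]=[CH:1][CH2:3][S:9][C:2](=[O:7])Sc1ccccn1`? S9-C3 forms and O7-C8 breaks. C2-O7 rises to a double bond and S9-C2 drops to a single bond. C2 now bears a carbonyl oxygen and two sulfurs. C8-C1 rises to a double bond and C1-C3 drops to a single bond. C3 is now the methylene on sulfur, and C8 is the terminal methylene.

On geometries from B3LYP-D3(BJ)/def2-SVP throughout: electronic energies in the gas phase, with barriers from the reactant at its lowest located minimum.

-1.9 kcal/mol: by so much this step's barrier moves from B3LYP/def2-SVP, 24.7 kcal/mol, to B3LYP-D3(BJ)/def2-SVP, 22.8 kcal/mol.

Over 201 steps of the class, computed alike, that change has a median of -2.2 kcal/mol; its middle eight tenths run from -3.5 kcal/mol to -1.0 kcal/mol: this step lies inside that span.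

What carries over to a next step computed alike is the barrier at B3LYP/def2-SVP plus the class's median, with an allowance of 1.3 kcal/mol, as an estimate of the barrier at B3LYP-D3(BJ)/def2-SVP: in the class itself that held for eight of ten or more of the steps.

Left as it stands, this step's 24.7 kcal/mol at B3LYP/def2-SVP lies 1.9 kcal/mol from its barrier at B3LYP-D3(BJ)/def2-SVP; once the median is added the distance is 0.3 kcal/mol (the sum: 22.5 kcal/mol): within the allowance.

This step does not belong to the 201 steps counted.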